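`c1[c:4]([NH:7]c2cccc(C(F)(F)F)c2)[c:8]([cH:5]cc1)-[c:1]1[n:9]nc([n:3]1[CH3:2])O`

The part that moves is the bond C1-C8, the single link between a triazole ring and a benzene ring: `c1[c:4]([NH:7]c2cccc(C(F)(F)F)c2)[c:8]([cH:5]cc1)-[c:1]1[n:9]nc([n:3]1[CH3:2])O`. The triazole ring carries a hydroxyl group on its other carbon, and the benzene ring is joined through an amine bridge, whose hydrogen is H7, to a further benzene ring with a trifluoromethyl group in the meta position. The step is a biaryl-type turn through the plane. The turn has an edge on each side of the axis, and each edge sets a different pair of neighbours face to face. Next to the axis, N3 bears a methyl group, N9 is bare, C4 bears a nitrogen substituent and C5 bears a hydrogen. Going through the plane brings N3 past C5 and N9 past C4. OrbMol v2 (a neural network potential) supplied geometries and energies.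

The forecaster began from the drawing and saw a different contact on each edge of the flat form. On one edge, it reasoned, the free lone pair of N9 faced the amine on C4, and H7 could reach across to close a hydrogen-bonded ring, an attraction that favoured coplanarity and strengthened conjugation between the rings. On the other edge the methyl hydrogens on N3, such as H2, pressed against H5 on C5, a real but soft clash that in comparable biaryls without a hydrogen bond tended to drive a pronounced twist. Weighing the two, the forecaster kept the minimum twisted, though by less than the methyl contact alone demanded, with the hydrogen bond bending to stay intact and the amine pivoting a little to follow N9. Passage through the flat form was judged to cost the methyl-hydrogen strain, partly repaid by better conjugation and a more linear hydrogen bond. Splaying of the bond angles was taken to relieve still more of that strain. The forecaster therefore pictured a small barrier and a shallow double well rather than a true hindered rotation.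

The calculation then carried the molecule from the starting form over the top to the final form. The potential mimics ωB97M-V/def2-TZVPD. How far does the ring pair turn on the way? At the top the twist of one ring against the other comes to 3°; it is about 40° at the outset and about 30° at the finish. On the twist at the start the forecaster said 34°, which is about 6° too narrow. C1-C8 keeps the value 1.47 Å from start to end, and the angle N9-C1-C8 is 126° at the outset, 124° at the top and 126° at the finish. What meets what as the rings pass through the plane? On the edge where N3 faces C5, the closest contact at the top is H2···H5 at 2.09 Å. At the top, where N9 meets C4, N9···H7 is down to 1.81 Å. What does the passage cost in energy? Barriers count from the starting form, as gas-phase electronic energy. The path from the outset to the top carries a barrier of 2.9 kcal/mol. The path was followed from one initial conformer. The forecast of 1.5 kcal/mol for the barrier proved 1.4 kcal/mol too low. Counted from the start, the final form is 1.8 kcal/mol higher, which leaves a return barrier of 1.1 kcal/mol. The passage with N3 facing C4 was not computed.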